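`C/[N:8]=[N+:1](\C)[N-:3]C(=O)C(F)(F)F.C[CH:2]=[CH2:7]>>C[N:8]1[N:1](C)[N:3](C(=O)C(F)(F)F)[C@@H:2](C)[CH2:7]1`

`C/[N:8]=[N+:1](\C)[N-:3]C(=O)C(F)(F)F.N#CC[CH:2]=[CH2:7]>>C[N:8]1[N:1](C)[N:3](C(=O)C(F)(F)F)[C@@H:2](CC#N)[CH2:7]1`

Taken from left to right as drawn, each of the two reactions is a 1,3-dipolar cycloaddition of an azimine to an alkene.

In both the methyl member and the cyanomethyl member, the left-hand side holds the same azimine: a chain of three nitrogens, N8, N1 and N3, with a double bond N8-N1, a formal positive charge on N1 and a formal negative charge on N3. N8 and N1 each carry a methyl group, and N3 carries the trifluoroacetyl group. Beside the azimine stands a terminal alkene with the double bond C2-C7, in which C7 is the methylene end and C2 bears one substituent. The right-hand side of each reaction is a single molecule, a saturated five-membered ring of N8, N1, N3, C2 and C7, and it carries no formal charges. Two bonds stand on the right-hand side that are absent on the left: N8-C7 and N3-C2. N8-N1 drops to a single bond. C7-C2 drops to a single bond. The one change from member to member is the substituent on C2: a methyl group in the methyl member, and in the cyanomethyl member a cyanomethyl group, whose methylene carbon is bonded to C2 and bears the cyano group. On the left-hand side this group stands on the alkene carbon C2, on the right-hand side on the ring carbon C2. In both members and on both sides it sits directly on an atom whose bonds change, and the cyano group stands one carbon away from that atom.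

One definition serves both members: right-hand side less left-hand side, taken between the separate, relaxed molecules of the two sides; structures are not part of the comparison: reactants and products are the gas-phase ones in both media; the level B3LYP-D3(BJ)/def2-SVP and electronic energy are common to the four reaction energies; lower means further towards the negative; at 1.0 kcal/mol or less apart, two reaction energies are too close to call.

Taken in the gas phase, the reaction energy is -49.9 kcal/mol in the methyl member's case and -47.3 kcal/mol in the cyanomethyl member's; the difference comes to 2.6 kcal/mol, and the lower value belongs to the methyl member.

In a conductor-like polarizable continuum model of toluene, -46.2 kcal/mol is computed as the reaction energy of the methyl member, -43.3 kcal/mol as that of the cyanomethyl member: the methyl member is lower in reaction energy by 2.9 kcal/mol.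

Run the cyanomethyl member's reaction forwards and the methyl member's backwards, on paper: the energy of that exchange is the cyanomethyl member's reaction energy less the methyl member's.

Putting the conductor-like model of toluene in place of the gas phase shifts the methyl member's reaction energy by +3.7 kcal/mol and the cyanomethyl member's by +4.0 kcal/mol; with its sign, the difference is +2.6 kcal/mol before and +2.9 kcal/mol after the change, 0.3 kcal/mol apart.

From 222 reactions of this class 300 pairs were formed and counted: the median shift of a reaction energy is 3.3 kcal/mol in size, the median change of a difference 0.5 kcal/mol; eight in ten differences change by 0.9 kcal/mol or less; 235 pairs can be ranked in the gas phase, and in the conductor-like model of toluene the ranking is unchanged in 218, reversed in none and lost, as too close, in 17; the pairs counted for the class include this pair.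

If a further pair from the class is to be judged, take the difference as it stands in the gas phase and use that value in the conductor-like model of toluene: eight pairs out of ten stay within 0.9 kcal/mol; the ranking is kept in 218 of 235 ranked pairs; single reaction energies are shifted at least twice as much, 3.3 kcal/mol against 0.5 kcal/mol in the median; what is measured is the change of medium, not the error of the continuum model.

For this pair the rule is off by 0.3 kcal/mol, a miss within the 0.9 kcal/mol that covers eight pairs in ten; the methyl member stays the lower member, in the gas phase and in the conductor-like model of toluene.

How often such an estimate holds was counted on some computed cases of the class; for further cases it may hold less often.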